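I make molecules, so I start with the drawing: `FC(F)(F)[C:7]1=[C:3](Oc2ccccc2)[C:8](=[O:10])[C:9](=[O:2])[O:1]1>>[O+:2]#[C-:9].FC(F)(F)[C:7](=[O:1])[C:3](Oc1ccccc1)=[C:8]=[O:10]`. The starting material has a five-membered ring made of O1, C9, C8, C3 and C7. C9 carries the carbonyl oxygen O2 and is bonded to the ring oxygen O1 and to C8. C8 carries a carbonyl oxygen of its own, O10, and its other ring neighbour is C3, which holds the phenoxy group. C7 is bonded to O1, holds the trifluoromethyl group and is drawn with a double bond to C3.

Now compare the two sides. O1-C9 breaks and C9-C8 breaks. C9 leaves the ring with O2 still on it, as `[C-]#[O+]`, and C9-O2 rises to a triple bond. What remains is the open chain `[O:10]=[C:8]=[C:3](Oc1ccccc1)[C:7](=[O:1])C(F)(F)F`. In that chain, O1-C7 rises to a double bond, giving a ketone at the carbon with the trifluoromethyl group. C3-C7 drops to a single bond. C8-C3 rises to a double bond, and C3 keeps its phenoxy group. The phenyl ring and the three fluorines are drawn alike on both sides. As drawn, from left to right, this step is a loss of carbon monoxide from a furan-2,3-dione to an alpha-oxoketene.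

The drawing tells me which bonds go, but it carries no price. How high is the saddle point between these structures? What does each further level do to that number, and what barrier stands at each one?

The saddle point and the minima on both sides were optimised at B3LYP-D3(BJ)/def2-SVP, and every other level here is a single point on those geometries. The level is B3LYP-D3(BJ)/def2-SVP in the gas phase and the energies are given in electronic energy, unless something else is named; a barrier is counted from the reactant at its lowest located minimum.

Three other levels are on hand, and the shifts come first. Going from B3LYP-D3(BJ)/def2-SVP to M06-2X/6-31G(d)//B3LYP-D3(BJ)/def2-SVP, in electronic energy in the gas phase, raises the barrier, counted from the reactant at its lowest located minimum, by 2.3 kcal/mol. Next in line, going from B3LYP-D3(BJ)/def2-SVP to PBE0-D3(BJ)/def2-TZVP//B3LYP-D3(BJ)/def2-SVP, in electronic energy in the gas phase, raises the barrier, counted from the reactant at its lowest located minimum, by 4.3 kcal/mol. For the third, going from B3LYP-D3(BJ)/def2-SVP to ωB97X-D/def2-SVP//B3LYP-D3(BJ)/def2-SVP, in electronic energy in the gas phase, raises the barrier, counted from the reactant at its lowest located minimum, by 5.5 kcal/mol.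

Now the barriers themselves, each with its level attached. On the geometries optimised at B3LYP-D3(BJ)/def2-SVP, the saddle point's and those of the minima on both sides, the barrier in electronic energy above the reactant at its lowest located minimum in the gas phase comes to 27.6 kcal/mol at B3LYP-D3(BJ)/def2-SVP, 29.9 kcal/mol at M06-2X/6-31G(d), 31.9 kcal/mol at PBE0-D3(BJ)/def2-TZVP and 33.1 kcal/mol at ωB97X-D/def2-SVP.

That leaves the far end of the path, where carbon monoxide and the open chain stand apart from each other, set against the ring compound `O=C1OC(C(F)(F)F)=C(Oc2ccccc2)C1=O`. For this step the calculation has a 22.9 kcal/mol reaction energy in electronic energy between the separate, relaxed molecules of the two sides at B3LYP-D3(BJ)/def2-SVP in the gas phase. Beside it stand a 21.1 kcal/mol reaction energy in electronic energy between the separate, relaxed molecules of the two sides at M06-2X/6-31G(d)//B3LYP-D3(BJ)/def2-SVP in the gas phase, a 26.5 kcal/mol reaction energy in electronic energy between the separate, relaxed molecules of the two sides at PBE0-D3(BJ)/def2-TZVP//B3LYP-D3(BJ)/def2-SVP in the gas phase and a 24.1 kcal/mol reaction energy in electronic energy between the separate, relaxed molecules of the two sides at ωB97X-D/def2-SVP//B3LYP-D3(BJ)/def2-SVP in the gas phase. Outside that comparison, ωB97M-V/def2-TZVP, which benchmarks usually find more accurate, gives this step a barrier of 27.7 kcal/mol and a reaction energy of +15.9 kcal/mol on the same geometries.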